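`c1ccc([CH:7]=[N+:5]=[N-:2])cc1.COC[CH:4]=[CH2:6]`

A phenyl ring sits directly on the reacting carbon C7 of the diazo compound `c1ccc([CH:7]=[N+:5]=[N-:2])cc1`, and C7 also bears one hydrogen; a methoxymethyl group sits on C4 of the alkene `COC[CH:4]=[CH2:6]`, while the other alkene carbon, C6, is a methylene end. The whole reaction, with its labels, is `c1ccc([CH:7]=[N+:5]=[N-:2])cc1.COC[CH:4]=[CH2:6]>>COC[C@@H:4]1[N:2]=[N:5][C@H:7](c2ccccc2)[CH2:6]1`. As drawn, from left to right, this step is a 1,3-dipolar cycloaddition of a diazo compound to an alkene. The diazo unit is a chain of three atoms, C7, N5 and N2. C7 is joined to N5 by a double bond, N5 carries the formal positive charge, and the terminal N2 carries the formal negative charge. A double bond joins N2 and N5 in this drawing and in the drawn product. The alkene offers C4 and C6 as its two reacting atoms; its ether oxygen stands one carbon away from C4 and takes no new bond. The phenyl ring keeps all its bonds. Two bonds form: C7-C6 joins the carbon end of the diazo unit to the methylene end of the alkene, and N2-C4 joins the terminal nitrogen to the substituted alkene carbon. C7-N5 drops to a single bond, and C6-C4 drops to a single bond. At the saddle point the reacting atoms C7, N5, N2, C4 and C6 form a ring of five atoms. The product is a neutral five-membered ring with two adjacent nitrogens: C4 now bears N2, the methoxymethyl group and a hydrogen, C7 bears N5, the phenyl ring and a hydrogen, and C6 is the ring methylene between them. Gas phase, electronic energies, barriers from the separated molecules; the geometries come from B3LYP-D3(BJ)/def2-SVP. This step's barrier reads 9.5 kcal/mol at B3LYP-D3(BJ)/def2-SVP and 14.0 kcal/mol at ωB97M-V/def2-TZVP, a move by +4.5 kcal/mol. Of its class 633 steps are computed alike: for them that move has a median of +4.0 kcal/mol, and eight of ten lie between +3.2 kcal/mol and +5.8 kcal/mol: this step lies inside that span. The barrier at B3LYP-D3(BJ)/def2-SVP with the class's median added came within 1.8 kcal/mol of the barrier at ωB97M-V/def2-TZVP in eight of ten or more of these steps: allow for as much on a next step of the class. Tried on this step: 13.5 kcal/mol expected, 14.0 kcal/mol found at ωB97M-V/def2-TZVP: off by 0.5 kcal/mol, inside the allowance.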